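`C[C:9]#[CH:7].C[Si](C)(C)C[S:3][OH:5]`

Student: If the cyclopropyl group on S3 is swapped for a (trimethylsilyl)methyl group, what happens to this addition to propyne?

Tutor: That swap is the single change between the two reactions, and everything else stays as drawn. Begin with the (trimethylsilyl)methyl member: `C[C:9]#[CH:7].C[Si](C)(C)C[S:3][OH:5]>>C[Si](C)(C)C[S@@:3](/[CH:7]=[CH:9]/C)=[O:5]`. Its sulfur partner is `C[Si](C)(C)C[S:3][OH:5]`. In the cyclopropyl member the sulfur partner is `C1CC1[S:3][OH:5]`. The other partner in both is `C[C:9]#[CH:7]`.

Now read the labels. S3 starts with two single bonds, one to its carbon group and one to O5. H5 sits on O5. C7 is the terminal carbon of the alkyne, and C9 carries the methyl group. In the product, the former H5 sits on C9, S3 is joined to C7, and O5 stays on S3. That means C7-S3 forms, C9-H5 forms and O5-H5 breaks, all in the same step. The varied group keeps its own bonds throughout, and the cyclopropyl ring stays a three-membered ring. The group sits directly on S3, an atom that gains a bond, and one bond away from O5.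

Two questions are open. How high is the barrier in each member? And what does each transition state look like around S3?

Take the energies. What follows is electronic energy at ωB97M-V/def2-TZVP on geometries from B3LYP-D3(BJ)/def2-SVP in the gas phase, with each barrier counted from the separated molecules, wherever nothing else is named. For the barrier, going from the cyclopropyl member to the (trimethylsilyl)methyl member lowers the barrier in electronic energy above the separated molecules at ωB97M-V/def2-TZVP//B3LYP-D3(BJ)/def2-SVP in the gas phase by 3.2 kcal/mol, from 19.0 kcal/mol to 15.8 kcal/mol.

Now look at each member's transition state. By bond order is meant the Wiberg bond order in the IAO basis, at B3LYP-D3(BJ)/def2-SVP. The bond to ask about is C7-S3, the new bond on the atom that carries the group. Then comes O5-H5, on the neighbouring atom, and then C9-H5, which takes up the same hydrogen. How long is each of them at the saddle point, and how much of its change in bond order has each made? The two members are about the same in the C9-H5 distance, the C7-S3 distance, the O5-H5 distance, the share of its change in bond order that C9-H5 has made, the share of its change in bond order that C7-S3 has made and the share of its change in bond order that O5-H5 has made, all at the transition state.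

Between the two bonds to H5, which has come further in each member? O5-H5 and C9-H5 are about equally far along at the transition state of the cyclopropyl member, and at the transition state of the (trimethylsilyl)methyl member, O5-H5 and C9-H5 are about equally far along. And where on the path does the saddle point lie? In the calculation, the transition state is early in both members.

Where does the step end? The products are `C/C=C/[S@@](=O)C[Si](C)(C)C` for the (trimethylsilyl)methyl member and `C/C=C/[S@@](=O)C1CC1` for the cyclopropyl member. The reaction energy in electronic energy between the separate, relaxed molecules of the two sides at ωB97M-V/def2-TZVP//B3LYP-D3(BJ)/def2-SVP in the gas phase for the (trimethylsilyl)methyl member, -30.9 kcal/mol, is lower than that for the cyclopropyl member, -29.3 kcal/mol.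

The optimised structures carry barriers of their own, to set beside those above: the barrier in electronic energy above the separated molecules at B3LYP-D3(BJ)/def2-SVP in the gas phase for the (trimethylsilyl)methyl member, 9.6 kcal/mol, is lower than that for the cyclopropyl member, 11.8 kcal/mol.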